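Groups at the reacting atoms, read off the drawing `N[C:7](O)=[O:6].N[CH2:8]N>>N[C:7](O)([OH:6])[CH:8](N)N`: C7 is the carbonyl carbon of carbamic acid and bears an amino group, a hydroxyl group and the double bond to O6, while C8 is the methylene carbon of methanediamine and bears two amino groups and two hydrogens, one of them named H8. The bonds that change in this step: a carbon-carbon bond forms, a hydrogen-oxygen bond forms, a carbon-hydrogen bond breaks and a carbon-oxygen double bond becomes a single bond; the members of its class, steps that start from two molecules, drawn from a public data set and recomputed here, share this pattern. In the steps of one class the same bonds change and the same ones share an atom; the members have at most 10 non-hydrogen atoms.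

By label, then. Both molecules are neutral as drawn, and so is the product. The bond that breaks is C8-H8, one of the two carbon-hydrogen bonds of the methylene carbon. Its two atoms each find a new partner at one end of the acid's double bond: C8-C7 forms at the carbon end, H8-O6 forms at the oxygen end, and C7-O6 drops to a single bond. At the saddle point C8, H8, O6 and C7 form a ring of four atoms. The product `N[CH:8](N)[C:7](N)(O)[OH:6]` is one molecule with a new carbon-carbon bond and a new hydroxyl group at O6. C7 now has four neighbours, an amino group, two hydroxyl groups and C8, and C8 bears two amino groups, one hydrogen and C7.

In this class two molecules meet at the saddle point; its barriers here are measured from the separated molecules, at B3LYP-D3(BJ)/def2-SVP, on that level's own geometries and harmonic frequencies, each gas ideal at 1 atm, 298.15 K. To the electronic barrier are added the changes in zero-point energy and thermal enthalpy and the entropy term, which is minus the temperature times the change in entropy. This step's barrier: 78.9 kcal/mol in electronic energy, 88.1 kcal/mol in free energy; the correction is +9.2 kcal/mol. Taken alone the entropy term amounts to +12.0 kcal/mol; joining two freely moving molecules into one unit at the saddle point trades translation and rotation for vibration. +9.3 kcal/mol is the median correction over 86 of the class's steps, and +7.4 kcal/mol to +10.7 kcal/mol holds four in five of them; the step told here lies inside that range. With only the electronic barrier of a further step in hand: add 9.3 kcal/mol, keep 1.9 kcal/mol as margin; at least four of five counted steps lay inside. Here: 78.9 kcal/mol plus 9.3 kcal/mol makes 88.2 kcal/mol, against 88.1 kcal/mol computed: 0.1 kcal/mol apart, inside the margin.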